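Look at what sits on the reacting atoms in `CC[N+:9](=[CH2:6])[O-:3].N#C[C:2](C#N)=[CH2:4]>>CC[N:9]1[CH2:6][C:2](C#N)(C#N)[CH2:4][O:3]1`. As drawn, from left to right, this step is a 1,3-dipolar cycloaddition of a nitrone to an alkene.

Take the nitrone, `CC[N+:9](=[CH2:6])[O-:3]`, to begin with. Its nitrogen, N9, carries an ethyl group and holds the formal positive charge. N9 is double-bonded to C6, a methylene carbon with two hydrogens and no substituent. N9 also bears O3, which holds the formal negative charge and has no other neighbour.

What about the partner, `N#C[C:2](C#N)=[CH2:4]`? This alkene has two quite different ends. C4 is a bare methylene end with two hydrogens. C2 carries two cyano groups and no hydrogen.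

Which bonds have to change? Two new bonds are needed, each joining an end of the nitrone to an end of the alkene. C6-C2 forms, a new carbon-carbon bond, and it links the methylene carbon of the nitrone to the carbon with the cyano groups. O3-C4 forms, a new carbon-oxygen bond, and it links the oxygen to the bare methylene end. C6-N9 drops to a single bond, and C2-C4 drops to a single bond.

And what is new in the product, `CC[N:9]1[CH2:6][C:2](C#N)(C#N)[CH2:4][O:3]1`? It has a ring of five atoms: N9, C6, C2, C4 and O3. N9 keeps its ethyl group and carries no formal charge, O3 carries none either, and C2 now bears both cyano groups between two ring methylene carbons.

Geometries from B3LYP-D3(BJ)/def2-SVP; on them electronic energies in the gas phase, barriers from the complex of the two partners. The barriers here count from the complex to which the two molecules first bind: at B3LYP-D3(BJ)/def2-SVP it lies 11.7 kcal/mol below them, and from them the barrier would read -4.3 kcal/mol, a negative number. The depth of the complex is no sharp number here: in a double-zeta basis close partners borrow each other's basis functions, and that lowers both the complex and the transition state by a few kcal/mol against the separated molecules. At B3LYP-D3(BJ)/def2-SVP this step's barrier is 7.4 kcal/mol, at ωB97M-V/def2-TZVP 7.3 kcal/mol: a move by -0.1 kcal/mol. Eight of ten of the 386 steps of its class computed alike show a move between +1.4 kcal/mol and +4.1 kcal/mol, with a median of +2.8 kcal/mol: this step lies under the lower end of that span. What to allow for on a next step of this class computed alike: 1.4 kcal/mol around the barrier at B3LYP-D3(BJ)/def2-SVP with the class's median added, as in eight of ten or more of these steps. For this step the sum did not come within the allowance: 10.2 kcal/mol, 2.9 kcal/mol from its barrier at ωB97M-V/def2-TZVP; taken as it is, the barrier at B3LYP-D3(BJ)/def2-SVP misses that at ωB97M-V/def2-TZVP by 0.1 kcal/mol; this step is one of the 386 steps counted.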